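The bonds to be made and broken carry their atom labels in `FC(F)(F)c1ccc([C:8]#[CH:4])cc1.Cl[B:1](Cl)[Cl:7]>>FC(F)(F)c1ccc(/[C:8](=[CH:4]/[B:1](Cl)Cl)[Cl:7])cc1`. The step drawn here, read from left to right, is a haloboration of an alkyne, boron and the halogen adding to one side over four centres.

Which molecules carry these atoms? The first is a benzene ring with two substituents para to each other: a trifluoromethyl group and an ethynyl group. C8 is the alkyne carbon bonded to the ring, and C4 is the terminal alkyne carbon, which bears one hydrogen. The second molecule is boron trichloride, in which B1 bears three chlorine atoms, one of them labelled Cl7.

Which bonds change between these atoms? C4-B1 forms, joining boron to the terminal carbon. C8-Cl7 forms at the carbon that bears the ring. B1-Cl7 breaks, and Cl7 passes from boron to C8. C4-C8 is a triple bond in the alkyne and a double bond in the product.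

What stands at the reacting atoms in the product? C8 bears the aryl ring and Cl7. C4 bears its hydrogen and B1. B1 bears two chlorine atoms beside C4. Across the C4-C8 double bond, Cl7 is drawn on the same side as B1, and the aryl ring on the same side as the hydrogen.

All barriers rest on electronic energies from B3LYP-D3(BJ)/def2-SVP; every structure stays as optimised in the gas phase; a solvent model changes the energy alone; the zero of every barrier is the separated molecules. The barrier of this step is 9.2 kcal/mol in the gas phase, 3.3 kcal/mol in a conductor-like polarizable continuum model of acetonitrile; the shift with the change of medium is -5.9 kcal/mol. Across the 56 steps counted in this class, the median of the shifts is -3.3 kcal/mol, and -5.6 kcal/mol to -1.0 kcal/mol is the span of eight in ten; this step belongs to those counted and lies below that span. Turning to a further step of this class, the barrier in the gas phase less 3.3 kcal/mol serves as the estimate of the one in the conductor-like model of acetonitrile, the margin being 2.3 kcal/mol, the span's greatest distance from the median; that margin is on the change of medium alone; more than half of the median shift is margin here (2.3 kcal/mol of 3.3 kcal/mol): the direction carries to a further step, the size much less so. For the step at hand, 9.2 kcal/mol less 3.3 kcal/mol gives 5.9 kcal/mol, and the calculation in the conductor-like model of acetonitrile has 3.3 kcal/mol, a distance of 2.6 kcal/mol, outside the margin; with nothing taken off the gap would be 5.9 kcal/mol.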